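Let us start with the bonds, and you can follow them on the labelled reaction `CO[c:4]1[cH:9][cH:8]o[cH:7]1.FC(F)(F)[CH:1]=[O:6]>>CO[C:4]1=[CH:9][C@H:8]2O[C@@H:7]1[O:6][C@H:1]2C(F)(F)F`. C8-C1 forms, and C7-O6 forms as well. That joins the ring carbons on either side of the furan oxygen of `CO[c:4]1[cH:9][cH:8]o[cH:7]1` to the carbon and the oxygen of the aldehyde `[O:6]=[CH:1]C(F)(F)F`. What happens to the bonds in between? C1-O6 drops to a single bond. C9-C4 rises to a double bond. The methoxy group stands on C4 and the trifluoromethyl group on C1, and both are still there in the bicyclic product `COC1=C[C@H]2O[C@@H]1O[C@H]2C(F)(F)F`.

How do the reacting atoms sit at the saddle point? They form a ring of six atoms, C1, O6, C7, C4, C9 and C8, and the approach is endo. The saddle point and the minima on both sides were optimised at B3LYP-D3(BJ)/def2-SVP, and every other level you will meet here is a single point on those geometries.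

Now you can put the questions. How high is the barrier at the level of the geometries? What does it become when the energy is taken at one of the other two levels? Which way does each change go, and by how much?

Before any energy you need the convention: what follows is electronic energy at B3LYP-D3(BJ)/def2-SVP in the gas phase wherever nothing else is named, with each barrier counted from the separated molecules.

Take the shifts before the barriers, one level after the other. Set against B3LYP-D3(BJ)/def2-SVP, M06-2X/def2-TZVP//B3LYP-D3(BJ)/def2-SVP raises the barrier, counted from the separated molecules, by 3.8 kcal/mol, both in electronic energy in the gas phase. And the third level? Set against B3LYP-D3(BJ)/def2-SVP, ωB97X-D/def2-TZVP//B3LYP-D3(BJ)/def2-SVP raises the barrier, counted from the separated molecules, by 5.7 kcal/mol, both in electronic energy in the gas phase.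

With the shifts in hand, you can turn to the barriers themselves, in the same order. For the level of the geometries the calculation finds a barrier of 9.7 kcal/mol in electronic energy above the separated molecules at B3LYP-D3(BJ)/def2-SVP in the gas phase. The single point at the next level comes out as a barrier of 13.5 kcal/mol in electronic energy above the separated molecules at M06-2X/def2-TZVP//B3LYP-D3(BJ)/def2-SVP in the gas phase. The remaining single point yields a barrier of 15.4 kcal/mol in electronic energy above the separated molecules at ωB97X-D/def2-TZVP//B3LYP-D3(BJ)/def2-SVP in the gas phase.

What about the energy of the whole step, from the two molecules to the bicycle? Keep the same order once again. The computed value for the geometries' own level is a -8.0 kcal/mol reaction energy in electronic energy between the separate, relaxed molecules of the two sides at B3LYP-D3(BJ)/def2-SVP in the gas phase. Next you have a -10.4 kcal/mol reaction energy in electronic energy between the separate, relaxed molecules of the two sides at M06-2X/def2-TZVP//B3LYP-D3(BJ)/def2-SVP in the gas phase. The list closes with a -7.5 kcal/mol reaction energy in electronic energy between the separate, relaxed molecules of the two sides at ωB97X-D/def2-TZVP//B3LYP-D3(BJ)/def2-SVP in the gas phase.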